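In `CO[C:4](=[O:8])[CH-:3][N+:6]#[C:2]c1ccc(C(F)(F)F)cc1>>CO[c:4]1[o:8][c:2](-c2ccc(C(F)(F)F)cc2)[n:6][cH:3]1`, C2 carries a phenyl ring with a trifluoromethyl group in the para position and stands in a triple bond to N6, which bears a formal positive charge. N6 is joined to C3, which holds one hydrogen and a formal negative charge. C3 is also bonded to C4, the carbonyl carbon of a methyl ester, and O8 is the carbonyl oxygen of that ester. The five atoms O8, C4, C3, N6 and C2 make up a chain in the reactant, with O8 and C2 as its two ends. The drawn product has no formal charges and contains a five-membered ring of one oxygen, one nitrogen and three carbons, with the methoxy group on C4 and the aryl ring on C2. Reading across the arrow, C2-O8 forms and closes the ring. C4-O8 drops to a single bond, C3-C4 rises to a double bond, and C2-N6 drops to a double bond.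

As drawn, from left to right, this step is a ring closure of a C-acyl nitrile ylide to an oxazole.

Three questions are open. How high does the saddle point stand above the reactant? What energy separates the reactant from the product? And how far do these two numbers differ from one level of theory to another?

The reactant, the saddle point and the product were optimised at B3LYP-D3(BJ)/def2-SVP, and each further level below is a single point on those same structures. Here the level is B3LYP-D3(BJ)/def2-SVP in the gas phase, energies are told in electronic energy and a barrier is measured from the reactant at its lowest located minimum, save where something else is named. For the step as drawn, the calculation arrives at a barrier that comes to 6.0 kcal/mol in electronic energy above the reactant at its lowest located minimum at B3LYP-D3(BJ)/def2-SVP in the gas phase. Between the two ends of the path lies a reaction energy that comes to -23.8 kcal/mol in electronic energy between the reactant and the product, each at its lowest located minimum at B3LYP-D3(BJ)/def2-SVP in the gas phase. Those two numbers serve as the reference for each shift that comes next.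

The series of single points opens with a barrier that comes to 7.5 kcal/mol in electronic energy above the reactant at its lowest located minimum at M06-2X/6-311+G(d,p)//B3LYP-D3(BJ)/def2-SVP in the gas phase. The two ends of the path are separated there by a reaction energy that comes to -28.9 kcal/mol in electronic energy between the reactant and the product, each at its lowest located minimum at M06-2X/6-311+G(d,p)//B3LYP-D3(BJ)/def2-SVP in the gas phase. With B3LYP-D3(BJ)/def2-SVP as the reference, M06-2X/6-311+G(d,p)//B3LYP-D3(BJ)/def2-SVP gives a barrier, counted from the reactant at its lowest located minimum, that is 1.5 kcal/mol higher, in electronic energy in the gas phase.

Two further levels share one basis set, so they are taken one after the other. The first of the two returns a barrier that comes to 5.7 kcal/mol in electronic energy above the reactant at its lowest located minimum at PBE0-D3(BJ)/def2-TZVP//B3LYP-D3(BJ)/def2-SVP in the gas phase. For the ends of the path it has a reaction energy that comes to -28.2 kcal/mol in electronic energy between the reactant and the product, each at its lowest located minimum at PBE0-D3(BJ)/def2-TZVP//B3LYP-D3(BJ)/def2-SVP in the gas phase. With B3LYP-D3(BJ)/def2-SVP as the reference, PBE0-D3(BJ)/def2-TZVP//B3LYP-D3(BJ)/def2-SVP moves the barrier, counted from the reactant at its lowest located minimum, by no more than 0.3 kcal/mol, in electronic energy in the gas phase: the two values count as about the same. The second of the two returns a barrier that comes to 5.8 kcal/mol in electronic energy above the reactant at its lowest located minimum at ωB97M-V/def2-TZVP//B3LYP-D3(BJ)/def2-SVP in the gas phase. For the ends of the path it has a reaction energy that comes to -30.4 kcal/mol in electronic energy between the reactant and the product, each at its lowest located minimum at ωB97M-V/def2-TZVP//B3LYP-D3(BJ)/def2-SVP in the gas phase. With B3LYP-D3(BJ)/def2-SVP as the reference, ωB97M-V/def2-TZVP//B3LYP-D3(BJ)/def2-SVP moves the barrier, counted from the reactant at its lowest located minimum, by no more than 0.2 kcal/mol, in electronic energy in the gas phase: the two values count as about the same.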